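Question: how high is the barrier of the cycloaddition `C[C:2]1=[CH:4]C[CH:9]=[CH:7]1.N#C/[CH:8]=[CH:3]/Cl>>C[C:2]1=[CH:7][C@H:9]2C[C@@H:4]1[C@H:3](Cl)[C@H:8]2C#N`, and how does its value depend on the way it is quoted?

Start with the groups on the reacting atoms. In the five-membered ring `C[C:2]1=[CH:4]C[CH:9]=[CH:7]1`, C2 carries a methyl group and is joined to C4 and to C7, while C9 is joined to C7. In `N#C/[CH:8]=[CH:3]/Cl`, C3 carries the chlorine and C8 the cyano group. The new bonds C4-C3 and C9-C8 form. C4-C2, C7-C9 and C3-C8 each drop to a single bond, and C2-C7 rises to a double bond. The reacting atoms form a ring of six atoms at the transition state, and its shape is endo.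

The forecaster reasoned that the methyl group would help one partner and that the cyano group would help the other. The chlorine was expected neither to help nor to hurt strongly. The forecaster thought that the ring ends stand close together from the start, so that the cost of bringing them into place should be small. For the reaction energy the forecaster reasoned that two pi bonds would be traded for two sigma bonds, with some penalty expected from the bicyclic frame.

On convention, energies are given in electronic energy at ωB97M-V/def2-TZVP//B3LYP-D3(BJ)/def2-SVP in the gas phase, unless something else is named, and a barrier is counted from the separated molecules. For the saddle point the calculation gives a 14.2 kcal/mol barrier in electronic energy above the separated molecules at ωB97M-V/def2-TZVP//B3LYP-D3(BJ)/def2-SVP in the gas phase. The blind forecast of 14.0 kcal/mol for the barrier in electronic energy above the separated molecules at ωB97M-V/def2-TZVP//B3LYP-D3(BJ)/def2-SVP in the gas phase was 0.2 kcal/mol too low, which counts as a hit. As to the energy of the product side, the blind forecast of -30.0 kcal/mol for the reaction energy in electronic energy between the separate, relaxed molecules of the two sides at ωB97M-V/def2-TZVP//B3LYP-D3(BJ)/def2-SVP in the gas phase was 4.6 kcal/mol too high.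

Now the kind of energy. With zero-point energy included one obtains a 15.9 kcal/mol barrier in electronic energy with zero-point energy above the separated molecules at ωB97M-V/def2-TZVP//B3LYP-D3(BJ)/def2-SVP in the gas phase. The next kind is a 15.3 kcal/mol barrier in enthalpy above the separated molecules at ωB97M-V/def2-TZVP//B3LYP-D3(BJ)/def2-SVP in the gas phase.

The free energy of activation is the difference in free energy between the transition state and the starting molecules. Here it comes out as a 28.8 kcal/mol barrier in free energy (harmonic, 1 atm) above the separated molecules at ωB97M-V/def2-TZVP//B3LYP-D3(BJ)/def2-SVP in the gas phase. Treating the low modes differently yields a 29.3 kcal/mol barrier in free energy (low modes after Grimme, 1 atm) above the separated molecules at ωB97M-V/def2-TZVP//B3LYP-D3(BJ)/def2-SVP in the gas phase. Changing the standard state as well leaves a 27.4 kcal/mol barrier in free energy (low modes after Grimme, 1 M) above the separated molecules at ωB97M-V/def2-TZVP//B3LYP-D3(BJ)/def2-SVP in the gas phase.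

Next the level of theory: keeping the structures of the saddle point and of the minima on both sides as B3LYP-D3(BJ)/def2-SVP gave them, the barrier in electronic energy above the separated molecules in the gas phase is 8.8 kcal/mol at B3LYP-D3(BJ)/def2-SVP, 11.1 kcal/mol at M06-2X/6-311+G(d,p), 14.2 kcal/mol at M06-2X/def2-TZVP, 13.8 kcal/mol at ωB97X-D/6-311+G(d,p) and 14.2 kcal/mol at ωB97M-V/def2-TZVP. Measured against the level of the geometry, set against B3LYP-D3(BJ)/def2-SVP, M06-2X/def2-TZVP//B3LYP-D3(BJ)/def2-SVP raises the barrier, counted from the separated molecules, by 5.5 kcal/mol, both in electronic energy in the gas phase.

Finally the medium. For acetonitrile, going from the gas phase to the SMD (solvation model based on density) continuum model of acetonitrile at B3LYP-D3(BJ)/def2-SVP, in electronic energy, moves the barrier, counted from the separated molecules, by 0.2 kcal/mol, which counts as about the same. For toluene, going from the gas phase to the SMD (solvation model based on density) continuum model of toluene at B3LYP-D3(BJ)/def2-SVP, in electronic energy, moves the barrier, counted from the separated molecules, by 0.8 kcal/mol, which counts as about the same.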